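`CC(C)/[CH:1]=[S+:3]/[O-:8].FC(F)(F)C[C:2]#[CH:5]`

Five atoms make up the ring in which the bonds change: C1, S3, O8, C2 and C5. Start from the drawing: `CC(C)/[CH:1]=[S+:3]/[O-:8].FC(F)(F)C[C:2]#[CH:5]>>CC(C)[C@H:1]1[S:3][O:8][C:2](CC(F)(F)F)=[CH:5]1`. As drawn, from left to right, this step is a 1,3-dipolar cycloaddition of a sulfine (a thiocarbonyl oxide) to an alkyne. This sulfine has two forms, and this step starts from the one with the larger group on carbon across from the oxygen; its barrier and reaction energy count from that form alone.

Take the left side atom by atom and trust nothing unread. C1 carries the isopropyl group and one hydrogen, and a double bond joins it to S3. S3 carries O8, with a formal positive charge on S3 and a formal negative charge on O8. In the alkyne, C2 carries the trifluoroethyl chain, C5 carries a hydrogen, and a triple bond joins the two.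

Which atoms does the drawing pair up? C5 goes to C1 and C2 goes to O8, so the terminal carbon of the alkyne meets the carbon of the sulfine. Two bonds form: C1-C5 and O8-C2. C1-S3 drops to a single bond. C5-C2 is drawn as a triple bond on the left and as a double bond on the right.

Now check the right side. In the drawn ring, S3 stands between C1 and O8, and C5 stands between C1 and C2. C1 now carries the isopropyl group, a hydrogen, S3 and C5. The formal charges on S3 and O8 are gone from the drawing.

Any number needs its terms stated. What follows is electronic energy at B3LYP-D3(BJ)/def2-SVP in the gas phase, with each barrier counted from the complex of the two partners, wherever nothing else is named. The bond orders are of Wiberg's kind, in the IAO basis.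

How far apart do C1 and C5 stand on the climb, and O8 and C2? In the calculation, 24% into the stretch of the path in which the bonds change, the electronic energy at B3LYP-D3(BJ)/def2-SVP in the gas phase stands at 16.8 kcal/mol above the complex of the two partners; C1-C5 is 2.33 Å long (bond order 0.19), O8-C2 is 2.38 Å long (0.14).

Where does the transition state lie? Along the computed path, 37% of the stretch of the path in which the bonds change lies before the transition state.

How high does it stand? The calculation finds a barrier that comes to 18.7 kcal/mol above the complex of the two partners, in electronic energy at B3LYP-D3(BJ)/def2-SVP in the gas phase. Beside it stands a barrier that comes to 25.1 kcal/mol above the complex of the two partners, in electronic energy at ωB97M-V/def2-TZVP//B3LYP-D3(BJ)/def2-SVP in the gas phase.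

Does that make the transition state early or late? The two forming bonds have made 30% of their change in bond order at the transition state, on average: by that measure (under 40% early, over 60% late) it is early; where it lies on the way, in per cent of the stretch, is another measure. Along the path the bonds change in one stage.

Further along the stretch, what lengths and bond orders do C1-C5 and O8-C2 show? 98% into the stretch of the path in which the bonds change, the electronic energy at B3LYP-D3(BJ)/def2-SVP in the gas phase stands at 35.3 kcal/mol below the complex of the two partners; C1-C5 is 1.58 Å long (bond order 0.98), O8-C2 is 1.47 Å long (0.97).

At 98% of that stretch the path is not yet at its end: the energy there lies 23.7 kcal/mol above the minimum at the product end of the path. The step has a reaction energy of -59.0 kcal/mol between the minima at the two ends of the path, in electronic energy at B3LYP-D3(BJ)/def2-SVP in the gas phase. Oxidised sulfur needs a larger basis than def2-SVP. B3LYP-D3(BJ)/def2-SVP puts this step's reaction energy too low: on the same geometries ωB97M-V/def2-TZVP gives -49.1 kcal/mol.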